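`[H]/N=[C:5](\[N:9]=[C:1](\N)O)[NH:7]N`

Question: how does the hydrazinyl nitrogen N7 in `[H]/N=[C:5](\[N:9]=[C:1](\N)O)[NH:7]N` move from C5 to C1 to give `N=[C:5]=[N:9][C@:1](N)(O)[NH:7]N`, where along the path does the transition state lie, and how high is the barrier?

Read the drawn structures. In the reactant C5 carries an imine nitrogen by a double bond, the hydrazinyl nitrogen N7 by a single bond, and the bridging nitrogen N9 by a single bond. N9 is doubly bonded to C1, and C1 carries an amino group and a hydroxyl group. N7 bears one hydrogen and a terminal amino group. In the product N7 sits on C1, which now has four single bonds to heteroatoms, and C5 stands between two nitrogens with a double bond to each. Four bonds are involved. N7-C1 forms. N7-C5 breaks. C1-N9 drops to a single bond. C5-N9 rises to a double bond. The reacting atoms N7, C5, N9 and C1 form a ring of four atoms at the transition state.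

From the structures alone, the forecaster reasoned that a four-centre shift gives the migrating lone pair poor overlap, so the barrier should be high. It reasoned that the product gives up the conjugation of the chain and should lie above the reactant, so the transition state was expected to be late. The forecaster thought that N7 would have to loosen its hold on C5 in order to lean across N9, so N7-C5 was expected to change before N7-C1. With one bridging saddle and no intermediate, the forecaster pictured a path in one stage.

Now follow the computed path from the reactant end. Two conventions come in front of the numbers: what follows is electronic energy at B3LYP-D3(BJ)/def2-SVP in the gas phase wherever nothing else is named, with each barrier counted from the minimum at the reactant end of the path, and the bond orders are of Wiberg's kind, in the IAO basis.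

The place to look in the middle of the stretch is the pair of bonds that N7 has to the two carbons: at 50% of the stretch of the path in which the bonds change the electronic energy at B3LYP-D3(BJ)/def2-SVP in the gas phase is 44.8 kcal/mol above the minimum at the reactant end of the path, with N7-C1 at 1.73 Å (bond order 0.58), N7-C5 at 1.52 Å (0.82). Which of the two bonds has reached its midpoint by then? N7-C1 is half changed at 44% of the stretch of the path in which the bonds change. For the bond to the old carbon, N7-C5 is half changed at 73% of that stretch. On the sequence: the blind forecast that N7-C5 would change before N7-C1 along the path does not hold: along the path N7-C1 changes before N7-C5.

What to look at next is the same pair of bonds at the top of the profile. The transition state comes at 76% of the stretch of the path in which the bonds change. In the calculation, at 76% of the stretch of the path in which the bonds change the electronic energy at B3LYP-D3(BJ)/def2-SVP in the gas phase is 49.4 kcal/mol above the minimum at the reactant end of the path, with N7-C1 at 1.56 Å (bond order 0.80), N7-C5 at 1.85 Å (0.44). As for the position of the saddle point, the blind forecast that the transition state would be late holds: judged by how far the bond changes have come, the transition state is late. The forecast that the path would run in one stage does not hold: the path runs in two stages through a single transition state, with no minimum between them.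

The height remains. The path's own level yields a barrier of 49.4 kcal/mol in electronic energy above the minimum at the reactant end of the path at B3LYP-D3(BJ)/def2-SVP in the gas phase. A single-point energy on the same geometries gives a barrier of 43.8 kcal/mol in electronic energy above the minimum at the reactant end of the path at ωB97M-V/def2-TZVP//B3LYP-D3(BJ)/def2-SVP in the gas phase. Concerning the height, the blind forecast of 39.0 kcal/mol for the barrier in electronic energy above the minimum at the reactant end of the path at B3LYP-D3(BJ)/def2-SVP in the gas phase came out 10.4 kcal/mol too low.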